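`C1C[O:8][CH2:5]CO1`

Reacting atoms as drawn: a ring methylene carbon, C5, carrying H5a and H5b, bonded to the ring oxygen O8: `C1C[O:8][CH2:5]CO1>>C1C[O+:8]=[C-:5]CO1.[H][H]`. Sorted by what happens to the bonds, this step stands with steps that start from one molecule, from two public data sets, recomputed at one level, in which likewise a hydrogen-hydrogen bond forms, two carbon-hydrogen bonds break and a carbon-oxygen single bond becomes a double bond. Membership goes by the changing bonds and by which of them share an atom, not by what else the molecule bears; the largest member has 8 non-hydrogen atoms.

The starting molecule, `C1C[O:8][CH2:5]CO1`, is a saturated six-membered ring of four methylene carbons and two oxygens, and two carbons separate the oxygens on either path round the ring. It bears no substituent and no formal charge. C5 has four single bonds: to H5a, to H5b, to O8, and to the neighbouring ring methylene carbon, which also bears the other ring oxygen. O8 has two single bonds, one to C5 and one to the ring methylene carbon on its other side. Both hydrogens that react sit on C5. C5-H5a breaks and C5-H5b breaks. H5a-H5b forms, and these two atoms leave as a separate hydrogen molecule, `[H][H]`. C5-O8 rises to a double bond. That double bond is what is new in the other product, `[C-:5]1=[O+:8]CCOC1`, where C5 bears no hydrogen and a formal minus charge, and O8 bears a formal plus charge. At the saddle point, C5, H5a and H5b form a ring of three of the four named atoms, and O8 lies outside it.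

One level throughout, B3LYP-D3(BJ)/def2-SVP, geometries and harmonic frequencies included; 298.15 K, an ideal gas at 1 atm; in this class one molecule passes through the saddle point; each barrier is taken from the minimum at the reactant end of the path. From electronic to Gibbs free energy a barrier adds three changes: zero-point energy, thermal enthalpy, and entropy times minus the temperature. For this step the calculation gives 88.4 kcal/mol in electronic energy and 81.1 kcal/mol in free energy: its correction is -7.3 kcal/mol. A lone molecule gives up neither its translation nor much of its rotation on the way up, so the entropy term stays small: -0.9 kcal/mol. Among 64 steps of this class the correction runs from -7.2 kcal/mol to -6.1 kcal/mol in four cases of five, with -6.5 kcal/mol as its median; the step told here lies under that range. To estimate a further step of this class, take 6.5 kcal/mol off its electronic barrier and expect to be within 0.7 kcal/mol, as for at least four in five counted steps. Here: 81.9 kcal/mol with the median correction, 81.1 kcal/mol by the calculation: 0.8 kcal/mol apart, outside the margin.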